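The phenoxy member is `C[C:7]1(C)[O:8][CH:5]=[C:1]1Oc1ccccc1>>C[C:7](C)=[C:1](Oc1ccccc1)[CH:5]=[O:8]`, and the trifluoroacetyl member is `C[C:7]1(C)[O:8][CH:5]=[C:1]1C(=O)C(F)(F)F>>C[C:7](C)=[C:1](C(=O)C(F)(F)F)[CH:5]=[O:8]`. Read from left to right, both reactions drawn here are of one class: each is a four-electron ring opening of a 2H-oxete.

Both members start from a four-membered ring of one oxygen and three carbons. Going round it, C7 carries two methyl groups and is bonded to O8, O8 is bonded to C5, C5 carries one hydrogen and is double-bonded to C1, and C1 is bonded back to C7. In both members one bond breaks, O8-C7, and that opens the ring. O8-C5 rises to a double bond. C1-C7 rises to a double bond. C5-C1 drops to a single bond. The one thing changed from member to member is the group on C1, and C1 is itself a reacting atom, the carbon shared by C5-C1 and C1-C7. In the phenoxy member that group is a benzene ring held through an oxygen, and this oxygen is bonded directly to C1. In the trifluoroacetyl member it is a ketone carbonyl carrying a trifluoromethyl group, and the carbonyl carbon is bonded directly to C1. Each product is an open-chain unsaturated aldehyde: C5 and O8 make the aldehyde carbonyl, C1 and C7 make the carbon-carbon double bond, and the varied group stays on C1.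

Both kinds of energy rest on the geometries computed at B3LYP-D3(BJ)/def2-SVP, and the harmonic frequencies are computed there too; the level and the medium stay the same throughout: B3LYP-D3(BJ)/def2-SVP, in the gas phase; both members' barriers are counted from the reactant at its lowest located minimum; a gap is called only where it is larger than 1.0 kcal/mol; the free energies are for 298.15 K, each molecule taken as an ideal gas at 1 atm. In electronic energy, the phenoxy member has a barrier of 24.8 kcal/mol and the trifluoroacetyl member one of 18.9 kcal/mol; between the two lies a gap of 5.9 kcal/mol, the trifluoroacetyl member being the lower. The phenoxy member comes to a barrier of 22.9 kcal/mol in free energy, the trifluoroacetyl member to one of 17.2 kcal/mol: the trifluoroacetyl member has the lower one, by 5.7 kcal/mol. The barriers move by -1.9 kcal/mol for the phenoxy member and by -1.7 kcal/mol for the trifluoroacetyl member between electronic energy and free energy; the trifluoroacetyl member's barrier less the phenoxy member's makes a gap of -5.9 kcal/mol before the change and of -5.7 kcal/mol after, a move of 0.2 kcal/mol. Among 368 counted pairs that 264 reactions of the class form, by size, the median move is 1.9 kcal/mol for a barrier and 0.4 kcal/mol for a gap, and eight gaps of ten move by 1.0 kcal/mol or less; 296 of the pairs have a gap that is called in electronic energy: in free energy the order is kept in 282 of these, turned round in none and too close to call in 14; this pair is one of those counted. When a further pair of the class is taken up, take the gap in electronic energy as the estimate of the gap in free energy, usually to within 1.0 kcal/mol; against a gap's 0.4 kcal/mol, a barrier's own median move is 1.9 kcal/mol: twice as much or more; these numbers leave aside how near the harmonic treatment comes to the truth. The gap of this pair moves by 0.2 kcal/mol, which lies within the 1.0 kcal/mol of eight in ten; the order of the two holds, with the trifluoroacetyl member the lower in electronic energy as in free energy.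

How often such an estimate holds was counted on some computed cases of the class; for further cases it may hold less often.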